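Let us start with what is on the board. The amino member is `N[c:8]1[n:3]o[cH:7][cH:5]1` and the hydroxy member is `O[c:8]1[n:3]o[cH:7][cH:5]1`: one five-membered ring each, with the varied group on C8. C8 is bonded to N3 on one side and to C5 on the other, and C7 sits between C5 and the ring oxygen. In the step `N[c:8]1[n:3]o[cH:7][cH:5]1>>N[C:8]1=[CH:5][CH:7]2O[N:3]12` the bond C7-N3 forms across the ring, and the product `N[C:8]1=[CH:5][CH:7]2O[N:3]12` has a three-membered ring fused to a four-membered one. The group that we change stands next to N3, an atom that gains a bond, and C8 itself keeps all its neighbours.

What would one expect from the drawings alone? The forecaster reasoned that the lone pair of the amino group would push strongly into the C8-N3 unit of the reactant. It reasoned that this stabilization would be given up on the way to the transition state, as N3 turns pyramidal. The forecaster thought that the hydroxy group would donate more weakly and would forfeit less. The forecaster expected both groups to help the product through the C8-C5 double bond, and it reasoned that the amino group would recover less there than it gave up. The forecaster concluded that the hydroxy member would have the lower barrier, with a small gap between the two.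

Before we write any energy on the board, a convention: unless something else is named, an energy here is an electronic energy at ωB97M-V/def2-TZVP on geometries from B3LYP-D3(BJ)/def2-SVP in the gas phase, and a barrier is counted from the minimum at the reactant end of the path. On which member comes first, the blind forecast that the hydroxy member would have the lower barrier does not hold: the barrier in electronic energy above the minimum at the reactant end of the path at ωB97M-V/def2-TZVP//B3LYP-D3(BJ)/def2-SVP in the gas phase for the amino member, 90.8 kcal/mol, is lower than that for the hydroxy member, 93.1 kcal/mol. The blind forecast of 2.0 kcal/mol for the gap by which the hydroxy member would lie below the other, both barriers taken in electronic energy above the minimum at the reactant end of the path at ωB97M-V/def2-TZVP//B3LYP-D3(BJ)/def2-SVP in the gas phase, came out 4.3 kcal/mol too large. Going from one member to the other, the barrier in electronic energy above the minimum at the reactant end of the path at ωB97M-V/def2-TZVP//B3LYP-D3(BJ)/def2-SVP in the gas phase of the hydroxy member lies 2.3 kcal/mol above that of the amino member.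

Now we look at the two saddle points. For the bond orders, bond orders are Wiberg bond orders in the IAO basis, at B3LYP-D3(BJ)/def2-SVP. The bond to ask about is C7-N3, and the calculation finds that the two members are about the same in the C7-N3 distance and the share of its change in bond order that C7-N3 has made, all at the transition state. As for the place on the path, the transition state is early in both members. At the far end of the step, the reaction energy in electronic energy between the minima at the two ends of the path at ωB97M-V/def2-TZVP//B3LYP-D3(BJ)/def2-SVP in the gas phase for the hydroxy member, 68.7 kcal/mol, is higher than that for the amino member, 67.0 kcal/mol. Finally we turn to the level of the geometries themselves, where the amino compound shows a barrier for the amino member of 93.7 kcal/mol in electronic energy above the minimum at the reactant end of the path at B3LYP-D3(BJ)/def2-SVP in the gas phase. Its partner has a barrier for the hydroxy member of 96.8 kcal/mol in electronic energy above the minimum at the reactant end of the path at B3LYP-D3(BJ)/def2-SVP in the gas phase.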